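`CC(=O)c1ccc([C@H:4]2[CH:9]=[CH:8][CH2:6][O:1][S@@:2]2=O)cc1`

Start with the ring: C4, C9, C8, C6, O1 and S2 close on one another, six atoms in all, with the acetyl-bearing benzene ring hanging off C4 and one extra oxygen on S2. C9 and C8 carry the only carbon-carbon double bond in that ring. The step, as drawn, runs `CC(=O)c1ccc([C@H:4]2[CH:9]=[CH:8][CH2:6][O:1][S@@:2]2=O)cc1>>CC(=O)c1ccc(/[CH:4]=[CH:9]\[CH:8]=[CH2:6])cc1.O=[S:2]=[O:1]`.

As drawn, from left to right, this step is a retro-hetero-Diels-Alder loss of sulfur dioxide from a sultine to a diene.

Read the two sides against each other. C4-S2 breaks and C6-O1 breaks, so the ring opens in two places and sulfur leaves with both oxygens. C4-C9 rises to a double bond, C8-C6 rises to a double bond, and C9-C8 drops to a single bond. O1-S2 rises to a double bond as well. The reacting atoms form a ring of six at the transition state, and its shape is endo.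

A chemist weighing up this step asks for one number, the barrier, yet that word hides choices. How high is the climb to the saddle point? From which structure is it counted? What happens to the figure when the geometries stay and the level of theory changes?

Unless something else is named, an energy here is an electronic energy at ωB97M-V/def2-TZVP on geometries from B3LYP-D3(BJ)/def2-SVP in the gas phase, and a barrier is counted from the reactant at its lowest located minimum. The saddle point carries a barrier of 28.5 kcal/mol in electronic energy above the reactant at its lowest located minimum at ωB97M-V/def2-TZVP//B3LYP-D3(BJ)/def2-SVP in the gas phase.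

Only one molecule goes in, so there are no two partners to separate. A starting point of its own remains, the minimum that the path itself reaches on the reactant side. Counted from there, the sultine faces a barrier of 28.5 kcal/mol in electronic energy above the minimum at the reactant end of the path at ωB97M-V/def2-TZVP//B3LYP-D3(BJ)/def2-SVP in the gas phase.

Next, leave every atom where it is and swap the method for the energy alone. Keeping the structures of the saddle point and of the minima on both sides as B3LYP-D3(BJ)/def2-SVP gave them, the barrier in electronic energy above the reactant at its lowest located minimum in the gas phase is 22.3 kcal/mol at B3LYP-D3(BJ)/def2-SVP, 18.0 kcal/mol at B3LYP-D3(BJ)/def2-TZVP, 30.4 kcal/mol at M06-2X/6-311+G(d,p) and 28.5 kcal/mol at ωB97M-V/def2-TZVP. One comparison stays within one functional: set against B3LYP-D3(BJ)/def2-SVP, B3LYP-D3(BJ)/def2-TZVP//B3LYP-D3(BJ)/def2-SVP lowers the barrier, counted from the reactant at its lowest located minimum, by 4.2 kcal/mol, both in electronic energy in the gas phase. Another changes both the functional and the basis set: set against B3LYP-D3(BJ)/def2-SVP, M06-2X/6-311+G(d,p)//B3LYP-D3(BJ)/def2-SVP raises the barrier, counted from the reactant at its lowest located minimum, by 8.1 kcal/mol, both in electronic energy in the gas phase.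

The step leads to the diene `C=C/C=C\c1ccc(C(C)=O)cc1` and sulfur dioxide `O=S=O`. The geometry's own level gives a 9.2 kcal/mol reaction energy in electronic energy between the minima at the two ends of the path at B3LYP-D3(BJ)/def2-SVP in the gas phase. The step ends on a 7.5 kcal/mol reaction energy in electronic energy between the minima at the two ends of the path at ωB97M-V/def2-TZVP//B3LYP-D3(BJ)/def2-SVP in the gas phase.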